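Picture yourself in the forecaster's seat. What could it see? The two drawn structures, the list of bonds that change, and the name of the method. What could it not see? Any number of the calculation. The step is `[H]/N=[C:6](/[CH:2]=[CH:1]\N)[CH:3](C)N>>[H]/N=[C:6]1\[CH:2]([CH:3](C)N)[CH:1]1N`. Read it with me. In the reactant `[H]/N=[C:6](/[CH:2]=[CH:1]\N)[CH:3](C)N`, C6 is the imine carbon; it is bonded to C2 and to C3. C2 is double-bonded to C1, C1 bears an amino group, and C3 bears a methyl group and an amino group. In the product `[H]/N=[C:6]1/[CH:1](N)[CH:2]1[CH:3](C)N`, C6, C2 and C1 make a three-membered ring, and C3 stands on C2. Between the two pictures C3-C2 forms, C6-C1 forms and C3-C6 breaks, while C2-C1 drops to a single bond.

How did the reasoning go from there? The forecaster pictured an alkyl shift joined to a ring closure, with no intermediate. It reasoned that the reactant would give up the delocalisation that links imine, alkene and amino group. It thought that the small ring with its exocyclic double bond would place the product above the reactant in energy. The forecaster judged a bridged shift of a saturated group to be costly in itself, and from both reasons it expected a high barrier. Since the product should be the poorer side, the forecaster concluded that the transition state would be late. It expected C3 to sit between C6 and C2, so that C3-C2 would be stretched but bonding. The forecaster thought that C6-C1 would be the shorter of the two new contacts, since the bent chain should hold those two carbons close.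

Now the calculation, geometry before energy. The saddle point, where the reacting atoms form a ring of four, has lengths of 2.51 Å for C3-C2 and 1.76 Å for C6-C1 and 2.34 Å for C3-C6 at the transition state. What do bond order and charge mean in what comes next? Here the bond orders are of Wiberg's kind, in the IAO basis and the charges are IAO charges, at B3LYP-D3(BJ)/def2-SVP on the data set's geometries. On how far each bond has come: C3-C2 stands at 19% of its change in bond order at the transition state, C6-C1 stands at 56% of its change in bond order, and C3-C6 stands at 79% of its change in bond order. For the average, the three forming and breaking bonds have made 51% of their change in bond order on average. The calculation also gives a bond order of 1.09 for C2-C1 and a charge of -0.30 e on C2.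

How high is all this? A word on conventions: the level is B3LYP-D3/TZVP in the gas phase and the energies are given in electronic energy, unless something else is named; a barrier is counted from the reactant as the data set optimised it on its own. The RGD1 data set gives the energies, at B3LYP-D3/TZVP; ours, on the set's geometries, are the bond orders and charges, at B3LYP-D3(BJ)/def2-SVP; the set assigned the saddle point to this reaction with a trained classifier, and it reports no path followed from it at a DFT level. The calculation gives a barrier of 112.4 kcal/mol in electronic energy at B3LYP-D3/TZVP in the gas phase (above the reactant as the data set optimised it on its own). Between the two sides it gives a 38.3 kcal/mol reaction energy in electronic energy at B3LYP-D3/TZVP in the gas phase (between the molecules of the two sides, each as the data set optimised it on its own). For the way back it gives a 74.1 kcal/mol reverse barrier in electronic energy at B3LYP-D3/TZVP in the gas phase (above the product as the data set optimised it on its own).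

Now go through the items with me, one at a time. On the barrier: the blind forecast of 55.0 kcal/mol for the barrier in electronic energy at B3LYP-D3/TZVP in the gas phase (above the reactant as the data set optimised it on its own) was 57.4 kcal/mol too low. On the character of the saddle point: the blind forecast that the transition state would be late does not hold: the transition state is central. On the bond from the migrating carbon: the blind forecast of 2.05 Å for C3-C2 at the transition state was 0.46 Å too short. On the ring-closing bond: the forecast of 1.95 Å for C6-C1 was 0.19 Å too long.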